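Two drawings lie in front of me. Here is `[H]/[N:4]=[CH:9]\C.O[C:7](O)=[O:11]>>C[CH:9]1[O:11][C:7](O)(O)[NH:4]1`, the first reaction, and here is `C/[C:10]([C:5](N)=[O:2])=[CH:12]\N.[H][H]>>C/[C:10](=[C:5](\N)[OH:2])[CH2:12]N`, the second reaction.

I start with the first reaction. What goes in? On one side of the plus sign stands an imine. Its nitrogen, N4, bears a hydrogen. Its carbon, C9, bears a hydrogen and a methyl group. N4 and C9 share a double bond. On the other side stands carbonic acid. Its central carbon, C7, bears two hydroxyl groups and a double bond to O11.

Now the bonds, one at a time. N4-C7 forms: the imine nitrogen joins the central carbon of the acid. C9-O11 forms: the imine carbon joins the carbonyl oxygen. I commit to that pairing, nitrogen to carbon and carbon to oxygen. C7-O11 drops to a single bond. C9-N4 drops to a single bond. Each hydrogen of the imine and of the acid stays on its atom. The two hydroxyl groups stay on C7, and the methyl group stays on C9.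

What stands at the end that was absent at the start? A ring. The product has a ring of four atoms: C9, O11, C7 and N4. I check each atom in turn. C7 ends with four single bonds, to N4, to O11 and to the two hydroxyl oxygens. C9 ends with four single bonds, to N4, to O11, to its hydrogen and to the methyl carbon. N4 ends bonded to C7, to C9 and to its hydrogen. Both double bonds of the start are gone. At the saddle point the reacting atoms form a ring of four atoms.

All barriers here stand at ωB97M-V/def2-TZVP on geometries from B3LYP-D3(BJ)/def2-SVP in the gas phase; each barrier is counted from the separated molecules. Zero-point and thermal terms come from a frequency calculation at B3LYP-D3(BJ)/def2-SVP, at 298.15 K. The first reaction's barrier in kcal/mol: electronic energy 45.1; with zero-point energy 45.5; enthalpy 44.8; free energy (harmonic, 1 atm) 57.2; free energy (low modes after Grimme, 1 M) 55.5.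

The second drawing starts from an unsaturated amide and a hydrogen molecule. In the amide, C5 bears an amino group and a double bond to O2. C5 is joined to C10, which bears a methyl group and a double bond to C12. C12 bears a hydrogen and a second amino group. The hydrogen molecule is Ha joined to Hb.

I follow the chain O2, C5, C10, C12 from end to end. Ha-Hb breaks. O2-Ha forms at one end of the chain, and C12-Hb forms at the other. C5-O2 drops to a single bond. C12-C10 drops to a single bond. C5-C10 rises to a double bond. C10 keeps its methyl group and changes its double-bond partner, from C12 to C5. O2 ends as the oxygen of a hydroxyl group on C5. C12 ends with single bonds to C10, to its amino nitrogen and to two hydrogens, Hb among them. Both amino groups stay in place. The product is an open chain. At the saddle point the reacting atoms form a ring of six atoms: Hb, Ha, O2, C5, C10 and C12.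

The second reaction's barrier in kcal/mol: electronic energy 40.1; with zero-point energy 43.2; enthalpy 40.9; free energy (harmonic, 1 atm) 50.9; free energy (low modes after Grimme, 1 M) 48.8. Moving the standard state from 1 atm to 1 M lowers both free-energy barriers by 1.9 kcal/mol at 298.15 K (RT ln 24.46): in each reaction two molecules become one saddle point. What is left of the last step once the standard state is set aside, +0.2 in the first reaction and -0.2 kcal/mol in the second, is the low modes' treatment after Grimme.

Back to the two drawings, laid next to each other. Each starts with a carbon-oxygen double bond that ends as a single bond. Each also starts with a second double bond: carbon-nitrogen in the first reaction, carbon-carbon in the second. The first reaction ends in a ring with no double bond left. The second reaction ends in an open chain with a carbon-carbon double bond in a new place. The hydrogens of the first reaction sit on the imine, on the methyl group and on the hydroxyl groups. The hydrogens of the second reaction sit on the methyl group, on the amino groups, on C12 and in the hydrogen molecule. Side by side, then: one or more of the bonds that form or break in the second reaction end at a hydrogen atom, in the first reaction none does; both start from two molecules and end as one; the two are paired because their electronic barriers lie within 5.0 kcal/mol, their heavy atoms within three, they share no molecule and are not of one class.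

In electronic energy the first reaction's barrier is the higher by 5.0 kcal/mol, in free energy (low modes after Grimme, 1 M) by 6.7 kcal/mol: the gap has grown by 1.7 kcal/mol. Zero-point energy changes the first reaction's barrier less the second's by -2.7, the step to enthalpy by +1.6, the step to free energy by +2.4 and the last step by +0.4 kcal/mol; a plus raises the first reaction's barrier against the second's. Of the four steps zero-point energy moves the gap most; among pairs of this kind (a hydrogen at the changing bonds in one reaction alone; both from two molecules to one) chosen as this one is, computed alike, in which one step leads at all, it is that step in 57 of every 100; what zero-point energy gives, the step to free energy takes back in part. Zero-point energy shifts the first reaction's barrier by +0.4 and the second reaction's by +3.1 kcal/mol; the lower of the two steps is the first reaction's.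

Ha-Hb breaks in the second reaction, and in the drawing it is the one bond of the hydrogen molecule, on the left of the arrow.

The drawings show seven bonds to hydrogen at the start of the first reaction and nine at the start of the second. The first reaction has seven modes above 2,500 cm-1 in the two separate molecules and seven at the saddle point; the second has nine and eight; in both the first count equals the number of bonds to hydrogen atoms; the second reaction has one such mode fewer at its saddle point and one bond to hydrogen that breaks, Ha-Hb; the first reaction has none fewer and none that breaks. The first reaction's zero-point step has +0.5 from the modes above 2,500 cm-1 and -0.1 kcal/mol from all other modes together, the second's -6.4 and +9.5 kcal/mol: the part of the modes above 2,500 cm-1 is the lower in the second reaction. What the modes above 2,500 cm-1 take in the second reaction, all other modes together more than give back. In this pair the two zero-point steps stand the other way round; in 67 of 100 pairs of this kind the zero-point step is the lower where a hydrogen is among the atoms whose bonds form or break; this share is counted over all pairs of the kind, and asks only which zero-point step is the lower.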